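In `C[C:7]#[C:4][CH2:1][O:6][S@@:5](=O)c1ccc(Cl)cc1>>C[C:7](=[C:4]=[CH2:1])[S:5](=O)(c1ccc(Cl)cc1)=[O:6]`, the bond to be made is C7-S5 and the bond to be broken is C1-O6. As drawn, from left to right, this step is a [2,3] rearrangement of a propargyl sulfinate to an allenyl sulfone. The reactant `C[C:7]#[C:4][CH2:1][O:6][S@@:5](=O)c1ccc(Cl)cc1` is a sulfinate ester: S5 is a stereocentre as drawn and carries a doubly bonded oxygen, a para-chlorophenyl ring and the singly bonded O6. O6 links S5 to the methylene carbon C1. C1 is attached to C4, one end of the triple bond C7-C4, and the other end, C7, carries a methyl group. At the saddle point the reacting atoms C7, C4, C1, O6 and S5 form a ring of five atoms. In the product `[CH2:1]=[C:4]=[C:7](C)[S:5](=O)(=[O:6])c1ccc(Cl)cc1`, C7 bears the new bond to S5 beside its methyl group. C4 is the central carbon of an allene, with double bonds in C4-C1 and C7-C4, and C1 is a terminal methylene end. S5 is the sulfur of a sulfone, and O6 is doubly bonded to it. Counted from the reactant at its lowest located minimum: electronic energies, gas phase, geometries from B3LYP-D3(BJ)/def2-SVP throughout. The barrier of this step: 33.3 kcal/mol at B3LYP-D3(BJ)/def2-SVP; 28.8 kcal/mol at ωB97M-V/def2-TZVP; the move, -4.5 kcal/mol. In its class 85 steps are computed alike, median move -4.6 kcal/mol; between -6.4 kcal/mol and +0.5 kcal/mol fall eight of ten moves: this step lies inside that span. The class's median move, -4.6 kcal/mol, is smaller than the allowance, so it is the allowance that counts; take what B3LYP-D3(BJ)/def2-SVP gives for the barrier of a next step computed alike, add the class's median, and the result estimates the ωB97M-V/def2-TZVP barrier within an allowance of 5.1 kcal/mol: the sum lay that near in eight of ten or more of the steps counted. 4.5 kcal/mol is this step's miss with nothing added, 0.1 kcal/mol its miss with the median added (33.3 kcal/mol gives 28.7 kcal/mol, against 28.8 kcal/mol at ωB97M-V/def2-TZVP); the second is within the allowance. The 85 steps counted do not include this step.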